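The step is drawn as `C(c1c(NCc2[c:5]c(N(C(=O)CC)C[CH:7]=[CH2:8])c(O)c(Cl)c2)n(nc1CC)-c1ccccc1)#N>>[CH2:8]1[c:5]2c(c(c(Cl)cc2CNc2c(C#N)c(CC)nn2-c2ccccc2)O)N(C[CH:7]1)C(CC)=O`. C5 is the radical carbon of the aromatic ring. One of its ring neighbours carries the amide nitrogen, and the carbon next along that side bears a hydroxyl group. Its other ring neighbour carries a methylene group, which links through an amine nitrogen to a pyrazole ring. The amide nitrogen holds a propanoyl group and the allyl group, and C7 and C8 are the two alkene carbons of that allyl group, with C8 at its terminal methylene.

As drawn, the step is a closure of a six-membered ring by an aryl radical at an allyl group.

Which bonds change as drawn? C8-C5 forms, and C8-C7 becomes a single bond. Nothing is drawn as breaking. In the product, the unpaired electron sits on C7.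

How long are these two bonds at the transition state? The computed structure has C8-C5 at 2.32 Å in the transition state and a C8-C7 distance of 1.35 Å at the transition state. Beside these stand a C8-C7 distance of 1.32 Å in the path's first minimum, a C8-C5 distance of 1.51 Å at the product end of the path and a C8-C7 distance of 1.49 Å at the product end of the path.

How high is the barrier to this ring closure, and where does the step finish? The zero is the starting minimum, in gas-phase electronic energy. The source of structures and energies is OrbMol v2, a neural network potential. The computation yields a 3.5 kcal/mol barrier. For the step as a whole, there is a reaction energy that comes to -38.3 kcal/mol from one end of the path to the other. A single starting conformer stands behind the barrier. The potential mimics ωB97M-V with def2-TZVPD.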